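`F[C:4]([CH:1]=[CH2:5])=[CH2:2].C[C:9]1=[CH:3]CCC1=O`

Six atoms carry every change of bonding in this step, and at the saddle point they form a ring of six atoms: C5, C1, C4 and C2 of the diene `C=CC(=C)F`, and C3 and C9 of the cyclopentenone `CC1=CCCC1=O`. In labelled form the step is `F[C:4]([CH:1]=[CH2:5])=[CH2:2].C[C:9]1=[CH:3]CCC1=O>>C[C@:9]12C(=O)CC[C@H:3]1[CH2:5][CH:1]=[C:4](F)[CH2:2]2`. The fluorine stands on C4, an inner carbon of the diene, and the methyl group stands on C9, the alkene carbon next to the carbonyl group. Two bonds form, C5-C3 and C2-C9. C1-C4 rises to a double bond. C5-C1 drops to a single bond, and the same is true of C4-C2 and of C3-C9. The product `C[C@@:9]12[CH2:2][C:4](F)=[CH:1][CH2:5][C@@H:3]1CCC2=O` holds a new six-membered carbocycle fused to the five-membered ketone ring along C3-C9, with the fluorine on the remaining alkene. The approach treated is the endo one.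

The saddle point and the minima on both sides were optimised at B3LYP-D3(BJ)/def2-SVP in the gas phase, and every other level enters as a single point on those structures. What remains open is a matter of numbers. How high is the barrier at each level? By how much does each level differ from the geometry's own?

One convention comes ahead of the values: energies are given in electronic energy at B3LYP-D3(BJ)/def2-SVP in the gas phase, unless something else is named, and a barrier is counted from the separated molecules. For the climb to this endo saddle point, keeping the structures of the saddle point and of the minima on both sides as B3LYP-D3(BJ)/def2-SVP gave them, the barrier in electronic energy above the separated molecules in the gas phase is 15.4 kcal/mol at B3LYP-D3(BJ)/def2-SVP, 20.1 kcal/mol at B3LYP-D3(BJ)/def2-TZVP, 19.5 kcal/mol at M06-2X/6-311+G(d,p), 13.6 kcal/mol at PBE0-D3(BJ)/def2-SVP, 22.6 kcal/mol at ωB97M-V/def2-TZVP and 23.3 kcal/mol at ωB97X-D/def2-TZVP.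

The reaction energies form a separate set. The geometry's own level yields a reaction energy in electronic energy between the separate, relaxed molecules of the two sides at B3LYP-D3(BJ)/def2-SVP in the gas phase that comes to -38.1 kcal/mol. With the other basis set the calculation has a reaction energy in electronic energy between the separate, relaxed molecules of the two sides at B3LYP-D3(BJ)/def2-TZVP//B3LYP-D3(BJ)/def2-SVP in the gas phase that comes to -30.2 kcal/mol. Next stands a reaction energy in electronic energy between the separate, relaxed molecules of the two sides at M06-2X/6-311+G(d,p)//B3LYP-D3(BJ)/def2-SVP in the gas phase that comes to -40.3 kcal/mol. Then comes a reaction energy in electronic energy between the separate, relaxed molecules of the two sides at PBE0-D3(BJ)/def2-SVP//B3LYP-D3(BJ)/def2-SVP in the gas phase that comes to -48.0 kcal/mol. The two remaining levels return a reaction energy in electronic energy between the separate, relaxed molecules of the two sides at ωB97M-V/def2-TZVP//B3LYP-D3(BJ)/def2-SVP in the gas phase that comes to -40.0 kcal/mol and a reaction energy in electronic energy between the separate, relaxed molecules of the two sides at ωB97X-D/def2-TZVP//B3LYP-D3(BJ)/def2-SVP in the gas phase that comes to -39.2 kcal/mol.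

The shifts of the barrier against the geometry's own level are taken in the same order. Going from B3LYP-D3(BJ)/def2-SVP to B3LYP-D3(BJ)/def2-TZVP//B3LYP-D3(BJ)/def2-SVP, in electronic energy in the gas phase, raises the barrier, counted from the separated molecules, by 4.7 kcal/mol. Going from B3LYP-D3(BJ)/def2-SVP to M06-2X/6-311+G(d,p)//B3LYP-D3(BJ)/def2-SVP, in electronic energy in the gas phase, raises the barrier, counted from the separated molecules, by 4.1 kcal/mol. Going from B3LYP-D3(BJ)/def2-SVP to PBE0-D3(BJ)/def2-SVP//B3LYP-D3(BJ)/def2-SVP, in electronic energy in the gas phase, lowers the barrier, counted from the separated molecules, by 1.7 kcal/mol. Going from B3LYP-D3(BJ)/def2-SVP to ωB97M-V/def2-TZVP//B3LYP-D3(BJ)/def2-SVP, in electronic energy in the gas phase, raises the barrier, counted from the separated molecules, by 7.2 kcal/mol. Going from B3LYP-D3(BJ)/def2-SVP to ωB97X-D/def2-TZVP//B3LYP-D3(BJ)/def2-SVP, in electronic energy in the gas phase, raises the barrier, counted from the separated molecules, by 7.9 kcal/mol.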